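In `C/[N:8]=[C:4](C1OCCO1)/[CH:3]=[C:1](/C)[O:5][C:6](C)=O>>C[N:8](/[C:4](C1OCCO1)=[CH:3]\[C:1](C)=[O:5])[C:6](C)=O`, N8-C6 forms. O5-C6 breaks. As drawn, from left to right, this step is a 1,5-shift of an acyl group from oxygen to nitrogen.

The reactant is an enol acetate and an imine in one molecule. Its chain runs from O5 through C1, C3 and C4 to N8, with double bonds between C3 and C1 and between C4 and N8. The acetyl group hangs on O5 through its carbonyl carbon C6, which also carries a methyl group and its own carbonyl oxygen. C1 bears a methyl group beside O5, and C3 bears one hydrogen. C4 carries a cyclic acetal: a five-membered ring of three carbons and two oxygens, attached through the carbon that stands between the two oxygens. N8 carries a methyl group, and its only other partner is C4.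

The product is an amide at the nitrogen end of the chain and a methyl ketone at the other end. N8 now holds three carbons: its methyl group, C4 and C6. N8-C4 drops to a single bond, and C4-C3 rises to a double bond. C3-C1 drops to a single bond, and C1-O5 rises to a double bond. C4 and C3 are the alkene carbons of the product, with the nitrogen and the acetal on C4 and the ketone carbon C1 on C3.

Every barrier is taken from the reactant at its lowest located minimum; the level is B3LYP-D3(BJ)/def2-SVP throughout, and the kind of energy is electronic; every structure stays as optimised in the gas phase; a solvent model changes the energy alone. For this step a barrier of 6.9 kcal/mol in the gas phase stands beside one of 5.7 kcal/mol in a conductor-like polarizable continuum model of toluene, and the shift is -1.2 kcal/mol. Taking the 155 counted steps of the class together, the barrier shifts by a median of -0.9 kcal/mol, in eight of ten steps by -1.5 kcal/mol to -0.2 kcal/mol; this step belongs to those counted and lies within that span. Where a further step of this class comes in, the barrier in the conductor-like model of toluene is estimated as the one in the gas phase less 0.9 kcal/mol, the margin being 0.7 kcal/mol, the span's greatest distance from the median; the margin tells how well the one medium's barrier can stand in for the other's, nothing on the continuum model's accuracy; at 0.7 kcal/mol the margin is over half of the median's 0.9 kcal/mol: the rule says which way the barrier shifts rather than how far. For the step at hand, 6.9 kcal/mol less 0.9 kcal/mol gives 6.0 kcal/mol; computed in the conductor-like model of toluene, the barrier is 5.7 kcal/mol, a distance of 0.3 kcal/mol, inside the margin; the barrier in the gas phase, left as it is, lies 1.2 kcal/mol from the value computed in the conductor-like model of toluene.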